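Start with what holds on either side of the step: every bond stays where it was, and the final drawing reads exactly like the starting drawing. The step, each time, is a rotation around the bond from carbon to nitrogen in an N-aryl amide. My notes cover a pair of molecules, and all the geometries and energies below come by a common route. The structures and energies are those of a neural network potential named OrbMol v2.

Compound P is `n1[c:3]([NH:5][C:6](=[O:4])[c:1]2c(OC)cccc2OC)c2nc[nH]c2nc1`. Compound Q is `c12c(cccc1)nc(cc2)-n1c(c[c:12]([n:9]1)[C:10]([NH:11][c:13]1cccn[c:8]1OC)=[O:14])-c1ccc(cc1)C`. At the axis the pair read alike: a carbonyl carbon, C6 or C10, is bonded to a nitrogen, N5 or N11, and that nitrogen holds a hydrogen and an aromatic ring carbon. The differences begin at the atoms flanking the axis. In P, C6 carries C1 of a benzene ring with a methoxy group on each carbon beside C1, and N5 carries C3 of a purine. In Q, C10 carries C12 of a pyrazole ring, with the ring nitrogen N9 bonded to C12, and N11 carries C13 of a pyridine ring, with a methoxy group on the neighbouring carbon C8.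

Take P first. In the starting form H5 of compound P stands on the side of O4, and in the final form C3 does. In the starting form C6-N5 of compound P is 1.39 Å, at the top of the barrier 1.45 Å, in the final form 1.39 Å. A turn about C1-C6 of compound P comes with the motion.

Now Q, where I kept fuller notes. In the starting form C13 of compound Q stands on the side of O14, and in the final form H11 does. In the starting form C10-N11 of compound Q is 1.36 Å, at the top of the barrier 1.44 Å, in the final form 1.37 Å. Next, the shape around the nitrogen. The sum of the three bond angles at N11 of compound Q goes from 360° in the starting form to about 345° at the top of the barrier and to 360° in the final form. At the top of the barrier both groups on N11 of compound Q lean toward O14, one on each face of the carbonyl plane. I read the torsions as a pair, with O14 as the reference and H11 and C13 as the partners on N11. The torsion angle O14-C10-N11-H11 of compound Q reads 70° at the top of the barrier, against about 180° in the starting form and about 15° in the final form. The torsion O14-C10-N11-C13 of compound Q reads -65° at the top of the barrier, against about 0° in the starting form and about -165° in the final form. Then the carbonyl and its neighbour on the pyrazole side. C10-O14 of compound Q moves from 1.22 Å through 1.20 Å at the top of the barrier to 1.22 Å. C10-C12 of compound Q is 1.49 Å in the starting form, 1.47 Å at the top of the barrier and 1.49 Å in the final form. Now the contact between the amide hydrogen and the ring nitrogen. In the starting form the contact H11···N9 of compound Q is 2.3 Å, at the top of the barrier 3.4 Å, in the final form 3.8 Å. The pyridine ring has its own motion to track. In the starting form the twist about C13-N11 (zero when flat) of compound Q is about 0°, at the top of the barrier about 25°, in the final form about 35°. A turn about C13-N11 of compound Q comes with the motion.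

Energies next, and the zero point needs pinning down. Counting starts at the starting form, with gas-phase electronic energy. The profiles give a climb of 14.3 kcal/mol to the saddle point for compound P and a saddle point 19.4 kcal/mol above the start for compound Q. Each barrier comes from one starting conformer only. The step of compound P ends 3.4 kcal/mol above its start. The step of compound Q ends 7.2 kcal/mol above its start. I also jot down a barrier of 12.2 kcal/mol for the way back of compound Q.

The barrier of compound Q is 5.1 kcal/mol higher than that of compound P. A caution before I lean on that gap. These molecules differ in more than the groups beside the axis. On Q that covers the methylphenyl and quinolinyl groups on the pyrazole ring, and on P the purine. For the method line in my notes, I add the reference behind the numbers. OrbMol v2 approximates ωB97M-V/def2-TZVPD. Last, the search itself belongs in the margin. A single saddle point was found in each molecule, and others may exist.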